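The question is which bonds change, and between which labelled atoms, in the step `Fc1ccccc1[C@H:1]([CH:7]=[CH2:6])[O:4][C:3](C(Cl)(Cl)Cl)=[NH:5]>>Fc1ccccc1/[CH:1]=[CH:7]\[CH2:6][NH:5][C:3](C(Cl)(Cl)Cl)=[O:4]`. The ring of the reacting atoms at the saddle point has six members, C1, O4, C3, N5, C6 and C7, and its shape is a chair. The step drawn here, read from left to right, is a [3,3]-sigmatropic rearrangement of an allylic imidate to an amide (the Overman type). In the reactant, C1 is a stereocentre that bears one hydrogen, an ortho-fluorophenyl ring, O4 and a vinyl group made of C7 and C6, with C6 as its methylene end. O4 links C1 to C3. C3 carries a trichloromethyl group and a double bond to N5, and N5 bears one hydrogen. N5 and C6 stand at the two ends of the chain and share no bond in the reactant. Between them the new bond N5-C6 forms, and O4-C1 breaks. In the same step, C3-O4 rises to a double bond, N5-C3 drops to a single bond, C1-C7 rises to a double bond and C7-C6 drops to a single bond. New in the product are the amide group, in which O4 is the carbonyl oxygen on C3 and N5 bears C6 and one hydrogen, and the alkene between C1 and C7, drawn cis, with the ortho-fluorophenyl ring on C1 and the methylene carbon C6 on C7. C1 is no stereocentre there. B3LYP-D3(BJ)/def2-SVP, gas phase, for energies, geometries and harmonic frequencies alike; in this class one molecule passes through the saddle point, and both barriers count from the reactant at its lowest located minimum. Zero-point energy is what a molecule's vibrations keep at absolute zero; a barrier takes in its change from starting point to saddle point. The electronic barrier of this step, 30.2 kcal/mol, becomes 29.0 kcal/mol with zero-point energy: the correction amounts to -1.2 kcal/mol. 226 of this class's steps give a median correction of -1.2 kcal/mol; their middle four fifths span -1.7 kcal/mol to -0.9 kcal/mol; the step told here lies inside that range. With only the electronic barrier of a further step in hand: take off 1.2 kcal/mol, keep 0.5 kcal/mol as margin; at least four of five counted steps lay inside. Applied here the rule yields 29.0 kcal/mol, the calculation 29.0 kcal/mol; that leaves 0.0 kcal/mol, which is inside the margin. B3LYP-D3(BJ)/def2-SVP puts this step's electronic barrier too low: on the same geometries ωB97M-V/def2-TZVP gives 37.6 kcal/mol.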